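What number does "the barrier" stand for in this step, when one saddle point can be quoted in several ways? Drawn as `O=[C:4]=[C:3](Cl)Cl.CN(C)C(=O)C(C)(C)[C:2]#[CH:8]>>CN(C)C(=O)C(C)(C)[C:2]1=[CH:8][C:3](Cl)(Cl)[C:4]1=O`, the ketene has an oxygen on C4 and two chlorine atoms on C3. The alkyne has a hydrogen on its end carbon C8, and C2 carries a carbon with two methyl groups and a dimethylamide group. The new bonds are C3-C8 and C4-C2, and these close a ring of four carbons: C2, C8, C3 and C4. As drawn, from left to right, this step is a [2+2] cycloaddition of a ketene with an alkyne to a cyclobutenone.

How high does the saddle point stand above the two separated molecules? How does that height move with the kind of energy, and how with the level of theory? Here the level is ωB97M-V/def2-TZVP//B3LYP-D3(BJ)/def2-SVP in the gas phase, energies are told in electronic energy and a barrier is measured from the separated molecules, save where something else is named. The step has a barrier of 16.8 kcal/mol in electronic energy above the separated molecules at ωB97M-V/def2-TZVP//B3LYP-D3(BJ)/def2-SVP in the gas phase.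

Zero-point energy comes next, with a barrier of 17.2 kcal/mol in electronic energy with zero-point energy above the separated molecules at ωB97M-V/def2-TZVP//B3LYP-D3(BJ)/def2-SVP in the gas phase. Enthalpy then shows a barrier of 16.7 kcal/mol in enthalpy above the separated molecules at ωB97M-V/def2-TZVP//B3LYP-D3(BJ)/def2-SVP in the gas phase. Free energy enters with a barrier of 30.7 kcal/mol in free energy (harmonic, 1 atm) above the separated molecules at ωB97M-V/def2-TZVP//B3LYP-D3(BJ)/def2-SVP in the gas phase. The barrier, counted from the separated molecules, rises by 13.9 kcal/mol when free energy (harmonic, 1 atm) takes the place of electronic energy at B3LYP-D3(BJ)/def2-SVP in the gas phase. The treatment of the low modes is the next choice, and Grimme's treatment shows a barrier of 31.4 kcal/mol in free energy (low modes after Grimme, 1 atm) above the separated molecules at ωB97M-V/def2-TZVP//B3LYP-D3(BJ)/def2-SVP in the gas phase. The standard state of a free energy names the reference condition at which each species is counted, which for a dissolved species is a fixed concentration and for a gas a fixed pressure. Passing to the molar standard state, the harmonic free energy shows a barrier of 28.8 kcal/mol in free energy (harmonic, 1 M) above the separated molecules at ωB97M-V/def2-TZVP//B3LYP-D3(BJ)/def2-SVP in the gas phase, and the low-mode treatment shows a barrier of 29.5 kcal/mol in free energy (low modes after Grimme, 1 M) above the separated molecules at ωB97M-V/def2-TZVP//B3LYP-D3(BJ)/def2-SVP in the gas phase.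

What does a change of level do while the structures stay fixed? One set of structures, the saddle point and the minima on both sides as optimised at B3LYP-D3(BJ)/def2-SVP, gives a barrier in electronic energy above the separated molecules in the gas phase of 8.9 kcal/mol at B3LYP-D3(BJ)/def2-SVP, 13.0 kcal/mol at M06-2X/6-31G(d), 5.7 kcal/mol at PBE0-D3(BJ)/def2-SVP, 12.9 kcal/mol at ωB97X-D/def2-SVP and 16.8 kcal/mol at ωB97M-V/def2-TZVP. Against the geometry's own level, from B3LYP-D3(BJ)/def2-SVP to M06-2X/6-31G(d)//B3LYP-D3(BJ)/def2-SVP the barrier, counted from the separated molecules, rises by 4.1 kcal/mol; both barriers are in electronic energy in the gas phase. From B3LYP-D3(BJ)/def2-SVP to ωB97X-D/def2-SVP//B3LYP-D3(BJ)/def2-SVP the barrier, counted from the separated molecules, rises by 4.0 kcal/mol; both barriers are in electronic energy in the gas phase. From B3LYP-D3(BJ)/def2-SVP to PBE0-D3(BJ)/def2-SVP//B3LYP-D3(BJ)/def2-SVP the barrier, counted from the separated molecules, falls by 3.2 kcal/mol; both barriers are in electronic energy in the gas phase.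

Where does the step lead? The step shows a -52.3 kcal/mol reaction energy in electronic energy between the minima at the two ends of the path at ωB97M-V/def2-TZVP//B3LYP-D3(BJ)/def2-SVP in the gas phase. The same path shows a -53.0 kcal/mol reaction energy in electronic energy between the minima at the two ends of the path at B3LYP-D3(BJ)/def2-SVP in the gas phase.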